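Groups at the reacting atoms, straight off the drawing: `CC(C)[C:5](=[CH2:7])[CH2:1][N+:3](C)(C)[O-:8]>>CC(C)[C:5]([CH2:7][O:8][N:3](C)C)=[CH2:1]`. The step drawn here, read from left to right, is a [2,3]-Meisenheimer rearrangement of an allylic amine oxide. On the left sits `[CH2:7]=[C:5]([CH2:1][N+:3](C)(C)[O-:8])C(C)C`, overall neutral with two formal charges. N3 bears the positive one and carries two methyl groups, the oxygen O8 and the methylene carbon C1. O8 bears the negative charge and has no other partner. The three carbons C1, C5 and C7 make up the allyl unit, with an isopropyl group on its middle carbon C5 and a double bond from C5 to the terminal methylene carbon C7. C1 and C7 each carry two hydrogens, on both sides of the step. On the right sits `[CH2:1]=[C:5]([CH2:7][O:8][N:3](C)C)C(C)C`, which has no formal charges. Its oxygen O8 links C7 to an uncharged N3, and N3 has its two methyl groups and no bond to carbon C1. That makes the new bond C7-O8, and the one lost is C1-N3: C7-O8 forms and C1-N3 breaks. Within the allyl unit, C5-C1 rises to a double bond, and C7-C5 drops to a single bond. Reaction energies are differences between the reactant and the product, each at its lowest located minimum; the geometries come from B3LYP-D3(BJ)/def2-SVP and stay the same at both levels; the comparison is of electronic energies in the gas phase. At B3LYP-D3(BJ)/def2-SVP this step's reaction energy is -14.7 kcal/mol; at ωB97M-V/def2-TZVP it is -11.7 kcal/mol: a shift of +3.0 kcal/mol. Within the class, over 91 counted steps, the shift has a median of +3.3 kcal/mol, eight of ten from +1.3 kcal/mol to +4.1 kcal/mol; among those counted, this step lies inside that span. On a further step of the class, add 3.3 kcal/mol to its reaction energy at B3LYP-D3(BJ)/def2-SVP to estimate the one at ωB97M-V/def2-TZVP; 2.0 kcal/mol is the margin, as far as that span reaches from the median; the margin is on the shift between the two levels alone, not on how accurate either level is; a margin of more than half the median (2.0 kcal/mol on 3.3 kcal/mol) leaves the sign of the shift settled in eight cases of ten and its size open between +1.3 kcal/mol and +4.1 kcal/mol: what carries over is which way, not how far. Worked on this step, -14.7 kcal/mol plus 3.3 kcal/mol makes -11.4 kcal/mol, against -11.7 kcal/mol at ωB97M-V/def2-TZVP, 0.3 kcal/mol away, inside the margin; without the median shift the two values lie 3.0 kcal/mol apart.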